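`[H]/[N:4]=[CH:2]/CN[CH:7](C)[NH2:3]`

A: Start with the ring in which the bonds change. At the saddle point the reacting atoms form a ring of six: C7, H7, C2, N4, H3 and N3. The whole step is `[H]/[N:4]=[CH:2]/CN[CH:7](C)[NH2:3]>>[H]/[N:3]=[C:7](\C)NC[CH2:2][NH2:4]`.

B: Read it off the structures for me.

A: In the reactant `[H]/[N:4]=[CH:2]/CN[CH:7](C)[NH2:3]` C7 carries a methyl group, the hydrogen H7 and the amino nitrogen N3, which holds H3. At the other end of the chain C2 is doubly bonded to N4. Two hydrogens cross over. C7-H7 breaks and C2-H7 forms. N3-H3 breaks and N4-H3 forms.

B: And the two carbon-nitrogen bonds?

A: C7-N3 rises to a double bond. C2-N4 drops to a single bond. The product is `[H]/[N:3]=[C:7](\C)NC[CH2:2][NH2:4]`: the imine end has become an amine, and the carbon that gave up H7 now carries the double bond to nitrogen.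

B: So one end of the molecule hands two hydrogens to the other end. Where were the structures optimised?

A: The saddle point and the minima on both sides of it were optimised at B3LYP-D3(BJ)/def2-SVP in the gas phase. Each of the other levels is a single point on those structures.

B: Then the open questions are these. How high is the barrier? How far does the number differ from one level to another? State the convention before any energy.

A: The convention: what follows is electronic energy at B3LYP-D3(BJ)/def2-SVP in the gas phase wherever nothing else is named, with each barrier counted from the minimum at the reactant end of the path.

B: Shifts before barriers. Begin with the level that keeps the basis set.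

A: For that level, set against B3LYP-D3(BJ)/def2-SVP, B3LYP/def2-SVP//B3LYP-D3(BJ)/def2-SVP moves the barrier, counted from the minimum at the reactant end of the path, by 0.9 kcal/mol, which counts as about the same, both in electronic energy in the gas phase.

B: Next the two levels with the other basis set, one at a time.

A: For one of them, set against B3LYP-D3(BJ)/def2-SVP, M06-2X/def2-TZVP//B3LYP-D3(BJ)/def2-SVP raises the barrier, counted from the minimum at the reactant end of the path, by 7.6 kcal/mol, both in electronic energy in the gas phase.

B: And the other?

A: There, set against B3LYP-D3(BJ)/def2-SVP, ωB97M-V/def2-TZVP//B3LYP-D3(BJ)/def2-SVP raises the barrier, counted from the minimum at the reactant end of the path, by 6.9 kcal/mol, both in electronic energy in the gas phase.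

B: Now the barriers themselves, in the same order of levels.

A: For the double hydrogen transfer, keeping the structures of the saddle point and of the minima on both sides as B3LYP-D3(BJ)/def2-SVP gave them, the barrier in electronic energy above the minimum at the reactant end of the path in the gas phase is 39.6 kcal/mol at B3LYP-D3(BJ)/def2-SVP, 40.5 kcal/mol at B3LYP/def2-SVP, 47.2 kcal/mol at M06-2X/def2-TZVP and 46.5 kcal/mol at ωB97M-V/def2-TZVP.

B: The reaction energies remain. What separates the two minima at the geometry's own level?

A: The optimised minima yield a reaction energy of -16.8 kcal/mol in electronic energy between the minima at the two ends of the path at B3LYP-D3(BJ)/def2-SVP in the gas phase.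

B: And in the same order as before?

A: The next level has a reaction energy of -17.4 kcal/mol in electronic energy between the minima at the two ends of the path at B3LYP/def2-SVP//B3LYP-D3(BJ)/def2-SVP in the gas phase.

B: Go on.

A: Then comes a reaction energy of -15.2 kcal/mol in electronic energy between the minima at the two ends of the path at M06-2X/def2-TZVP//B3LYP-D3(BJ)/def2-SVP in the gas phase.

B: And the one still missing?

A: The calculation finds a reaction energy of -15.1 kcal/mol in electronic energy between the minima at the two ends of the path at ωB97M-V/def2-TZVP//B3LYP-D3(BJ)/def2-SVP in the gas phase.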